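As drawn, `Clc1ccc([CH:2]=[N+:8]=[N-:3])cc1` carries a para-chlorophenyl ring on C2, and C2 is joined to the central nitrogen N8, which bears the formal positive charge; the terminal nitrogen N3 bears the negative one. In `CS[CH:7]=[CH2:4]` the methylthio group sits on C7, while C4 is an unsubstituted methylene end. In the product `CS[C@H:7]1[N:3]=[N:8][C@H:2](c2ccc(Cl)cc2)[CH2:4]1` two new bonds appear: C2-C4 forms and N3-C7 forms. The sulfur-bearing carbon is thereby attached to nitrogen, and the aryl-bearing carbon to the methylene carbon. The reacting atoms C2, N8, N3, C7 and C4 form a ring of five atoms at the transition state.

There is one saddle point. How high is its barrier, and how does the figure depend on the kind of energy quoted and on the starting point of the count? A convention is needed before any value: the level is ωB97M-V/def2-TZVP//B3LYP-D3(BJ)/def2-SVP in the gas phase and the energies are given in electronic energy, unless something else is named; a barrier is counted from the separated molecules. Under this convention the computed climb is a 15.4 kcal/mol barrier in electronic energy above the separated molecules at ωB97M-V/def2-TZVP//B3LYP-D3(BJ)/def2-SVP in the gas phase.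

The kinds of energy come next. Zero-point energy is the vibrational energy that a molecule keeps even in its lowest vibrational state. For this correction, going from electronic energy to electronic energy with zero-point energy at B3LYP-D3(BJ)/def2-SVP in the gas phase raises the barrier, counted from the separated molecules, by 1.4 kcal/mol. With it included, the calculation gives a 16.8 kcal/mol barrier in electronic energy with zero-point energy above the separated molecules at ωB97M-V/def2-TZVP//B3LYP-D3(BJ)/def2-SVP in the gas phase. For the thermal step that follows, going from electronic energy to enthalpy at B3LYP-D3(BJ)/def2-SVP in the gas phase moves the barrier, counted from the separated molecules, by 0.8 kcal/mol, which counts as about the same. The free energy is another matter: going from electronic energy to free energy (harmonic, 1 atm) at B3LYP-D3(BJ)/def2-SVP in the gas phase raises the barrier, counted from the separated molecules, by 14.0 kcal/mol. The corresponding value for the cycloaddition is a 29.4 kcal/mol barrier in free energy (harmonic, 1 atm) above the separated molecules at ωB97M-V/def2-TZVP//B3LYP-D3(BJ)/def2-SVP in the gas phase. What does the treatment of the low modes do to it? The optimised structures then yield a 30.5 kcal/mol barrier in free energy (low modes after Grimme, 1 atm) above the separated molecules at ωB97M-V/def2-TZVP//B3LYP-D3(BJ)/def2-SVP in the gas phase. Changing the standard state of the harmonic value leads to a 27.5 kcal/mol barrier in free energy (harmonic, 1 M) above the separated molecules at ωB97M-V/def2-TZVP//B3LYP-D3(BJ)/def2-SVP in the gas phase. With both changes applied, the saddle point stands at a 28.6 kcal/mol barrier in free energy (low modes after Grimme, 1 M) above the separated molecules at ωB97M-V/def2-TZVP//B3LYP-D3(BJ)/def2-SVP in the gas phase.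

The remaining question is from where the count starts. The two partners form a complex ahead of the saddle point, and this complex is a zero of its own. Taken from it, the same transition state represents a 20.5 kcal/mol barrier in electronic energy above the complex of the two partners at ωB97M-V/def2-TZVP//B3LYP-D3(BJ)/def2-SVP in the gas phase. In free energy the same zero gives a 23.7 kcal/mol barrier in free energy (harmonic, 1 M) above the complex of the two partners at ωB97M-V/def2-TZVP//B3LYP-D3(BJ)/def2-SVP in the gas phase. As to the distance between the two zeros at the level of the geometries, counted from the complex of the two partners the barrier in electronic energy at B3LYP-D3(BJ)/def2-SVP in the gas phase is 6.9 kcal/mol higher than counted from the separated molecules. The depth of the complex is no sharp number here: in a double-zeta basis close partners borrow each other's basis functions, and that lowers both the complex and the transition state by a few kcal/mol against the separated molecules.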